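At the saddle point of this step, how much of each new bond already exists? The step is `CC[C:7]#[N+:4][N-:1]C.COC(=O)C[N:8]=[CH2:5]>>CC[C:7]1=[N:4][N:1](C)[CH2:5][N:8]1CC(=O)OC`. The step drawn here, read from left to right, is a 1,3-dipolar cycloaddition of a nitrile imine to an imine. Partner A is `CC[C:7]#[N+:4][N-:1]C`, which bears N1, N4 and C7, and partner B is `[CH2:5]=[N:8]CC(=O)OC`, which bears C5 and N8.

The drawing settles the connectivity. C7 carries an ethyl group and is triple-bonded to N4, which bears the formal positive charge, while N1 bears the formal negative charge and a methyl group. In partner B, C5 is a methylene end double-bonded to N8, and N8 carries a methylene group attached to the methyl ester group. Two bonds form, C7-N8 and N1-C5. The product holds a five-membered ring of C7, N4, N1, C5 and N8. N8-C5 drops to a single bond, and C7-N4 is drawn triple in partner A and double in the product.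

The drawing leaves several matters open. Do the two new bonds arise in a single stage or in separate stages? How far along the path does the saddle point lie? Which partner gives up electrons to the other? How high is the climb?

On the first question, the path has a single stage, and along the path N1-C5 and C7-N8 change together. The optimised saddle point has a single imaginary frequency of 297i cm-1 and lengths of 2.28 Å for C7-N8 and 2.24 Å for N1-C5 at the transition state. At the other end of the path stand C7-N8 measuring 1.42 Å at the product end of the path and N1-C5 measuring 1.46 Å.

Lengths alone give no measure of progress, so the bond orders come next. Bond orders are Wiberg bond orders in the IAO basis and charges are IAO charges, at B3LYP-D3(BJ)/def2-SVP. The saddle point carries a bond order of 0.23 for C7-N8 at the transition state and a bond order of 0.28 for N1-C5. The two forming bonds have made 25% of their change in bond order on average, and the saddle point is early. For the bonds already present in the partners, the same structure has a bond order of 2.16 for C7-N4 at the transition state, a bond order of 1.69 for N8-C5 and a bond order of 1.32 for N4-N1.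

Which way does electron density flow? Among the frontier orbitals, the gap from the HOMO of partner A to the LUMO of partner B at B3LYP-D3(BJ)/def2-SVP, 5.1 eV, is smaller than the gap from the HOMO of partner B to the LUMO of partner A at B3LYP-D3(BJ)/def2-SVP, 6.9 eV. Partner A has given up 0.10 e of charge at the transition state, and partner B has taken up 0.10 e of charge at the transition state.

That leaves the energy of this structure. Unless something else is named, an energy here is an electronic energy at PBE0-D3(BJ)/def2-TZVP on geometries from B3LYP-D3(BJ)/def2-SVP in the gas phase and a barrier is counted from the separated molecules. The calculation puts the saddle point at a 0.8 kcal/mol barrier in electronic energy above the separated molecules at PBE0-D3(BJ)/def2-TZVP//B3LYP-D3(BJ)/def2-SVP in the gas phase. The same structure corresponds to an 8.7 kcal/mol barrier in electronic energy above the complex of the two partners at PBE0-D3(BJ)/def2-TZVP//B3LYP-D3(BJ)/def2-SVP in the gas phase. Where does the step end? Its two sides are separated by a reaction energy of -68.8 kcal/mol in electronic energy between the separate, relaxed molecules of the two sides at PBE0-D3(BJ)/def2-TZVP//B3LYP-D3(BJ)/def2-SVP in the gas phase.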